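Notes on this step, starting from the carbon that carries the most. In `N[O:9][C:4](O)(O)[NH:5][CH3:8]`, C4 has no hydrogen: it bears two hydroxyl groups, O9 and N5, so three oxygens and one nitrogen sit on a single carbon. O9 links C4 to an amino group. N5 bears one hydrogen and the methyl carbon C8. As drawn, the whole step is `N[O:9][C:4](O)(O)[NH:5][CH3:8]>>O[C:4](O)=[NH:5].N[O:9][CH3:8]`.

A class means here the same pattern of bonds that form, break or change their order, between the same elements; its members are steps of two public data sets, computed anew.

One open-chain molecule goes in, two come out, and no atom on either side carries a formal charge. Four bonds change, all among the same four atoms: C4, N5, C8 and O9. The methyl group changes partner: C8-N5 breaks and C8-O9 forms. The molecule comes apart at C4-O9, which breaks in the same step. C4-N5 rises to a double bond. At the saddle point the reacting atoms C4, N5, C8 and O9 form a ring of four atoms, in that order round the ring. Nothing else is touched: no hydrogen changes its atom, the two hydroxyl groups stay on C4, and the amino group stays on O9. What is new in `[CH3:8][O:9]N` is the methyl group on O9. What is new in `[NH:5]=[C:4](O)O` is the carbon-nitrogen double bond, with C4 now bearing three neighbours and N5 bearing two, C4 and its one hydrogen.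

Both barriers are electronic energies in the gas phase, counted from the minimum at the reactant end of the path, on geometries from B3LYP-D3(BJ)/def2-SVP. This step's barrier reads 84.1 kcal/mol at B3LYP/def2-SVP and 83.6 kcal/mol at B3LYP-D3(BJ)/def2-SVP, a move by -0.5 kcal/mol. Among the 143 steps of its class computed alike the median move is -0.3 kcal/mol; between -1.0 kcal/mol and +0.3 kcal/mol lie eight of ten: this step lies inside that span. The class's median move, -0.3 kcal/mol, is small: what counts on a next step of this class computed alike is the allowance: the barrier at B3LYP/def2-SVP with the median added came within 0.7 kcal/mol of the barrier at B3LYP-D3(BJ)/def2-SVP in eight of ten or more of these steps. For this step the sum is 83.8 kcal/mol and the barrier at B3LYP-D3(BJ)/def2-SVP 83.6 kcal/mol: 0.2 kcal/mol apart, within the allowance; without the median added the miss is 0.5 kcal/mol; this step is itself among the 143 steps counted.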